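In `C[N:1](C)[CH2:5][CH:4](C)[OH:9]>>C[N:1](C)[CH:4](C)[CH2:5][OH:9]`, the reacting atoms stand in a chain on the left-hand side: the dimethylamino nitrogen N1 sits on the methylene carbon C5, and C5 is bonded to C4, which bears a methyl group, one hydrogen and the hydroxyl oxygen O9. In this step a carbon-nitrogen bond forms, a carbon-oxygen bond forms, a carbon-nitrogen bond breaks and a carbon-oxygen bond breaks; the steps of its class, steps that start from one molecule, taken from two public data sets and computed anew, all share this pattern of bonds between the same elements. The sorting looks at the changing bonds and at which of them share an atom, at nothing beyond in the molecule; the members hold up to 10 non-hydrogen atoms. The reactant is a tertiary amine and a secondary alcohol in one molecule, with the two functions on neighbouring carbons. O9 bears one hydrogen, and N1 bears none, its other two bonds going to methyl groups. C4 has three non-hydrogen neighbours and C5 has two. C4 carries four different substituents, and the drawing gives it no configuration. Four bonds change among four atoms: C5-N1 breaks and C4-O9 breaks, while C4-N1 forms and C5-O9 forms. At the saddle point N1, C4, C5 and O9 make up a ring of four atoms. The product is a primary alcohol: C5 now bears O9 as a hydroxymethyl carbon, and C4, the carbon with the methyl group, now bears N1 as its dimethylamino group. Counted from the minimum at the reactant end of the path: electronic energies, gas phase, geometries from B3LYP-D3(BJ)/def2-SVP throughout. At B3LYP-D3(BJ)/def2-SVP this step's barrier is 90.6 kcal/mol, at ωB97M-V/def2-TZVP 88.8 kcal/mol: a move by -1.8 kcal/mol. That move has a median of +1.4 kcal/mol in its class (107 steps computed alike) and runs from -1.9 kcal/mol to +6.9 kcal/mol in eight of ten: this step lies inside that span. The class moves by +1.4 kcal/mol in the median, by less than its allowance; on a single step the median may help or not; what carries over to a next step computed alike is the barrier at B3LYP-D3(BJ)/def2-SVP plus the class's median, with an allowance of 5.5 kcal/mol, as an estimate of the barrier at ωB97M-V/def2-TZVP: the sum lay that near in eight of ten or more of the steps counted. Taken as it is, this step's barrier at B3LYP-D3(BJ)/def2-SVP misses the one at ωB97M-V/def2-TZVP by 1.8 kcal/mol; adding the median gives 92.0 kcal/mol and leaves 3.2 kcal/mol: within the allowance; for this one step adding the median widens the miss. This step is one of the 107 steps counted.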